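How far along its path does the saddle point of this step lie, and where does that put it among the steps of its own class?

Let us start at the reactant end of the path, before any bond has started to change, with the reaction as drawn: `C[C:8](C)=[S+:9][O-:5].C[C:7]#[C:4]c1ccccc1>>C[C:8]1(C)[S:9][O:5][C:4](c2ccccc2)=[C:7]1C`. As drawn, from left to right, this step is a 1,3-dipolar cycloaddition of a sulfine (a thiocarbonyl oxide) to an alkyne.

At that end there are two separate molecules. The sulfine, `C[C:8](C)=[S+:9][O-:5]`, has its reacting atoms in a chain: C8 is doubly bonded to S9, and S9 is singly bonded to O5. The formal charges stand on this chain, plus on S9 and minus on O5. C8 bears two methyl groups and no hydrogen. The alkyne, `C[C:7]#[C:4]c1ccccc1`, has its triple bond between C7 and C4. C7 bears a methyl group, and C4 bears a phenyl group, so each alkyne carbon carries one substituent and neither carries a hydrogen.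

Now lay the two ends of the chain against the two ends of the triple bond. C8 meets C7, and C8-C7 forms. O5 meets C4, and O5-C4 forms. These are the two new bonds of the step. The pairing joins the carbon with the methyl group to the carbon with two methyl groups, and it joins the carbon with the phenyl group to oxygen. In the same step, C8-S9 drops to a single bond and C7-C4 drops to a double bond. S9-O5 is drawn as a single bond on both sides.

The product, `C[C:7]1=[C:4](c2ccccc2)[O:5][S:9][C:8]1(C)C`, carries no formal charges. Its ring runs from C8 to S9, on to O5, on to C4, on to C7, and back to C8. C8 keeps its two methyl groups and now has bonds to S9 and C7. S9 stands between C8 and O5, and O5 stands between S9 and C4. C4 and C7 are the two carbons of the double bond in the ring, with the phenyl group on C4 and the methyl group on C7.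

Between these two ends lies the saddle point, where the reacting atoms C8, S9, O5, C4 and C7 form a ring of five atoms.

How far a bond has come means the share that it has made of its change in Wiberg bond order between the path's two ends; energies are electronic, at B3LYP-D3(BJ)/def2-SVP, in the gas phase, counted from the complex of the two partners. The barrier comes to 26.1 kcal/mol, the reaction energy to -44.9 kcal/mol. The saddle point has C8-C7 at 2.16 Å (bond order 0.38) and O5-C4 at 2.31 Å (bond order 0.23). 30%: so far, on the mean, the two forming bonds have come at the saddle point; over 405 steps of the class, computed alike, the median is 30%, and the middle eight tenths run from 28% to 31%: this step lies at that median. Cut in two at their median reaction energy, -57.5 kcal/mol, these steps stand so: the more downhill half has its saddle points at a median of 29%, the other half at 30%: within a point of each other: in this class the two halves do not part; this step is of the less downhill half. Beside two other classes computed alike, from the most downhill on, each with its median reaction energy and the median of how far the bonds have come at its saddle points: this step's own class, 405 steps: -57.5 kcal/mol, 30%; 2,117 steps of the kind a Claisen-type [3,3]-sigmatropic rearrangement of an allyl vinyl or allyl aryl ether, sulfide or amine: -16.3 kcal/mol, 44%; 509 steps of the kind a Cope rearrangement: -2.0 kcal/mol, 49%. A next step of this step's class has 2 points to allow for around the class's median: eight of ten or more of its steps keep within that. The def2-SVP basis is too small for the bonds of oxidised sulfur. With the geometries unchanged, a better level, ωB97M-V/def2-TZVP, gives this step a barrier of 32.9 kcal/mol and a reaction energy of -38.8 kcal/mol. At ωB97M-V/def2-TZVP the median reaction energy for this step's class would be about -50 kcal/mol in place of -57.5 kcal/mol.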